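`FC(F)(F)O[CH2:5][C:7][Cl:4]`

A trifluoromethoxy group sits on C5 and a chlorine atom, Cl4, sits on the neighbouring carbon C7 in the step `FC(F)(F)O[CH2:5][C:7][Cl:4]>>FC(F)(F)O/[CH:5]=[CH:7]/[Cl:4]`.

As drawn, from left to right, this step is a 1,2-shift of hydrogen in a singlet carbene.

What is the reactant? Its chain holds two carbons, C5 and C7, and C7 is the carbene carbon. C7 is drawn with two neighbours, C5 and Cl4, and it bears no hydrogen. C5 has four neighbours: the oxygen of the trifluoromethoxy group, C7, H5 and a second hydrogen. The three fluorines stand on the carbon beyond that oxygen.

Which atoms take part in the change? The labels mark C5, C7 and Cl4; H5 is the hydrogen that moves. Reactant and product hold the same atoms, and the trifluoromethoxy group is drawn alike on both sides.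

Where does the hydrogen go? H5 starts on C5, the carbon next to the carbene carbon, and ends on C7. The H5-C7 bond forms and the H5-C5 bond breaks. One bond is made and one is lost, and both involve the same hydrogen.

Where is the chlorine? Cl4 is drawn on C7 on both sides.

What is new in the product? C5-C7 rises to a double bond. C7 now bears the former H5 and Cl4, and C5 bears the oxygen and the remaining hydrogen. The oxygen and Cl4 are drawn on opposite sides of that double bond.

Counted from the reactant at its lowest located minimum: electronic energies, gas phase, geometries from B3LYP-D3(BJ)/def2-SVP throughout.

14.2 kcal/mol at B3LYP-D3(BJ)/def2-SVP, 15.4 kcal/mol at B3LYP-D3(BJ)/def2-TZVP: this step's barrier moves by +1.2 kcal/mol between the two. The class's own record, 117 steps computed alike: a median move of +1.0 kcal/mol, eight of ten from +0.3 kcal/mol to +1.8 kcal/mol: this step lies inside that span. What to allow for on a next step of this class computed alike: 0.8 kcal/mol around the barrier at B3LYP-D3(BJ)/def2-SVP with the class's median added, as in eight of ten or more of these steps. On this step itself 14.2 kcal/mol with the median added gives 15.2 kcal/mol, 0.2 kcal/mol from the 15.4 kcal/mol at B3LYP-D3(BJ)/def2-TZVP: within that allowance; taken as it is, the barrier at B3LYP-D3(BJ)/def2-SVP misses that at B3LYP-D3(BJ)/def2-TZVP by 1.2 kcal/mol; this step is one of the 117 steps counted.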